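Notes for later, one step: `O/C(=C1\C(=O)N[C@H](/[CH:2]=[C:1](/[O:4][CH2:7][CH:9]=[CH2:3])c2ccccc2)C1=O)C>>C1(=O)N[C@H]([C@@H:2]([C:1](c2ccccc2)=[O:4])[CH2:3][CH:9]=[CH2:7])C(=O)/C1=C(/O)C`.

Groups around the reacting atoms, reactant side. C1 carries the phenyl ring and O4, and C2 is its double-bond partner, with one hydrogen and a ring carbon on it. That ring is five-membered: one nitrogen, two carbonyl groups, and an exocyclic double bond to a carbon bearing methyl and hydroxyl. O4 holds the allyl chain: C7 is the methylene on oxygen, C9 the middle carbon, and C3 the terminal methylene, double-bonded to C9.

The reaction is the Claisen rearrangement of an allyl enol ether.

Product side: C2 carries C3, with C7 as the terminal methylene of the chain, and C1 is a ketone carbon next to the phenyl ring. One bond forms, C3-C2, and one breaks, C7-O4. C1-C2 drops to a single bond, O4-C1 becomes a double bond, C9-C7 turns into a double bond, and C3-C9 falls to a single bond.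

Open questions: how long are the forming and breaking bonds at the transition state, and what do the other four look like there?

For scale, the calculation shows C7-O4 at 1.43 Å at the path's reactant end and C3-C2 measuring 1.54 Å at the product end. The saddle point shows lengths of 2.20 Å for C3-C2 and 1.88 Å for C7-O4 at the saddle point.

Now bond orders: GFN2-xTB gave the Wiberg bond orders. The two drawn bonds come out with a C3-C2 bond order of 0.34 at the transition state and a C7-O4 bond order of 0.47. In the allyl part there is a C9-C7 bond order of 1.37 and a C3-C9 bond order of 1.54. On the enol ether side the structure has a C1-C2 bond order of 1.43 and an O4-C1 bond order of 1.35.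

How high does the barrier lie, and where does the product lie?

The source of both geometries and energies is OrbMol v2 (a neural network potential). For the energies, numbers mean gas-phase electronic energy, measured from the minimum on the reactant side, if nothing else is said. This step needs a 28.6 kcal/mol barrier. For the product side, the computation gives a reaction energy of -20.3 kcal/mol, between the minima at either end. The barrier is that of a single initial conformer. The potential approximates ωB97M-V/def2-TZVPD. One shift fitted to DFT on steps of this kind lowered the energy of the saddle point by three tenths of a kcal/mol.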